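`CO[C@@:5]1(C[Si](C)(C)C)[CH:1]=[CH:7][C:3]1=O`

We begin at C5, which carries a methoxy group and a trimethylsilylmethyl group. Our reactant is a four-membered ring with a ketone in it. C5 is joined to C1 and to the carbonyl carbon C3, and C1 is double-bonded to C7. C1 and C7 each carry one hydrogen, and C7 is joined to C3. We write the step on the board: `CO[C@@:5]1(C[Si](C)(C)C)[CH:1]=[CH:7][C:3]1=O>>CO/[C:5](C[Si](C)(C)C)=[CH:1]\[CH:7]=[C:3]=O`. Reading across the arrow, C3-C5 breaks. C3-C7 rises to a double bond and C1-C5 rises to a double bond, while C7-C1 drops to a single bond. On the right there is no ring, and both groups still sit on C5. The oxygen stays on C3, now the middle carbon of a ketene.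

The step drawn here, read from left to right, is an electrocyclic ring opening of a cyclobutenone to a vinylketene.

We now ask what one would expect from the structures alone. The forecaster reasoned that the methoxy group would rotate inward toward the ketene chain. It expected this inward path to raise the barrier above that of the unsubstituted ring. The trimethylsilylmethyl group should rotate outward, which the forecaster judged the comfortable direction for it. For the end of the path, the forecaster reasoned that opening the four-membered ring would be balanced by trading the conjugated enone for a vinylketene. The forecaster concluded that the opening would be close to thermoneutral and slightly uphill in electronic energy.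

Now we need energies on the board. Energies are given in electronic energy at ωB97M-V/def2-TZVP//B3LYP-D3(BJ)/def2-SVP in the gas phase, unless something else is named, and a barrier is counted from the reactant at its lowest located minimum. How high is the saddle point? The ring opening faces a barrier in electronic energy above the reactant at its lowest located minimum at ωB97M-V/def2-TZVP//B3LYP-D3(BJ)/def2-SVP in the gas phase that comes to 34.7 kcal/mol. The blind forecast of 32.0 kcal/mol for the barrier in electronic energy above the reactant at its lowest located minimum at ωB97M-V/def2-TZVP//B3LYP-D3(BJ)/def2-SVP in the gas phase was 2.7 kcal/mol too low.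

We keep the structures and change the method, and the barrier in electronic energy above the reactant at its lowest located minimum in the gas phase, always with the saddle point and the minima on both sides as optimised at B3LYP-D3(BJ)/def2-SVP, comes to 29.7 kcal/mol at B3LYP-D3(BJ)/def2-SVP, 33.8 kcal/mol at M06-2X/6-311+G(d,p), 35.5 kcal/mol at ωB97X-D/def2-SVP, 34.5 kcal/mol at ωB97X-D/def2-TZVP and 34.7 kcal/mol at ωB97M-V/def2-TZVP. We take the comparisons one at a time. To begin with, in electronic energy in the gas phase, the change from B3LYP-D3(BJ)/def2-SVP to M06-2X/6-311+G(d,p)//B3LYP-D3(BJ)/def2-SVP raises the barrier, counted from the reactant at its lowest located minimum, by 4.2 kcal/mol. Next on the board, in electronic energy in the gas phase, the change from B3LYP-D3(BJ)/def2-SVP to ωB97X-D/def2-SVP//B3LYP-D3(BJ)/def2-SVP raises the barrier, counted from the reactant at its lowest located minimum, by 5.8 kcal/mol. Last on the board, in electronic energy in the gas phase, the change from B3LYP-D3(BJ)/def2-SVP to ωB97X-D/def2-TZVP//B3LYP-D3(BJ)/def2-SVP raises the barrier, counted from the reactant at its lowest located minimum, by 4.8 kcal/mol.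

Where does the step lead? The step has a reaction energy of -10.2 kcal/mol in electronic energy between the minima at the two ends of the path at B3LYP-D3(BJ)/def2-SVP in the gas phase. It also has a reaction energy of -6.4 kcal/mol in electronic energy between the minima at the two ends of the path at ωB97M-V/def2-TZVP//B3LYP-D3(BJ)/def2-SVP in the gas phase. The two sides show a reaction energy of -6.4 kcal/mol in electronic energy between the separate, relaxed molecules of the two sides at ωB97M-V/def2-TZVP//B3LYP-D3(BJ)/def2-SVP in the gas phase. The blind forecast of 2.0 kcal/mol for the reaction energy in electronic energy between the separate, relaxed molecules of the two sides at ωB97M-V/def2-TZVP//B3LYP-D3(BJ)/def2-SVP in the gas phase was 8.4 kcal/mol too high.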